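Let me start with what is drawn. `CC[C:2]1=[CH:9][CH2:7][N:8]=[N:5][CH2:4]1` is a six-membered ring with a single substituent, an ethyl group, and that group sits on C2. C2 is joined by the ring's carbon-carbon double bond to C9, which bears one hydrogen. On the other side of C2 stands the methylene C4, and C4 is bonded to N5. Beside C9 stands the methylene C7, and C7 is bonded to N8. N5 and N8 are joined by a double bond and close the ring. So the ethyl group stands on a reacting atom, right next to C4 and C9.

Now I write out the step: `CC[C:2]1=[CH:9][CH2:7][N:8]=[N:5][CH2:4]1>>CC[C:2]([CH:9]=[CH2:7])=[CH2:4].[N:8]#[N:5]`. Two bonds break, C7-N8 and C4-N5. N5-N8 rises to a triple bond, and nitrogen leaves as `N#N`. C7-C9 rises to a double bond. C2-C4 rises to a double bond. C9-C2 drops to a single bond. What remains is the diene `[CH2:7]=[CH:9][C:2](=[CH2:4])CC`, with the ethyl group still on C2.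

Next I settle where the structures come from. The saddle point and the minima on both sides were optimised at B3LYP-D3(BJ)/def2-SVP in the gas phase. Every other level here is a single point on those geometries. That leaves me two open questions. Which way does each other level shift the barrier, and by how much? And how high is the barrier at each level? I take the shifts now and write down the barriers only then.

Barriers are counted from the reactant at its lowest located minimum; unless something else is named they are given in electronic energy, in the gas phase, at B3LYP-D3(BJ)/def2-SVP.

I begin with the shifts, one at a time. In electronic energy in the gas phase, the change from B3LYP-D3(BJ)/def2-SVP to M06-2X/6-311+G(d,p)//B3LYP-D3(BJ)/def2-SVP raises the barrier, counted from the reactant at its lowest located minimum, by 2.1 kcal/mol. On to the next one. In electronic energy in the gas phase, the change from B3LYP-D3(BJ)/def2-SVP to ωB97X-D/6-311+G(d,p)//B3LYP-D3(BJ)/def2-SVP raises the barrier, counted from the reactant at its lowest located minimum, by 4.0 kcal/mol. One more shift remains. In electronic energy in the gas phase, the change from B3LYP-D3(BJ)/def2-SVP to ωB97X-D/def2-TZVP//B3LYP-D3(BJ)/def2-SVP raises the barrier, counted from the reactant at its lowest located minimum, by 4.0 kcal/mol.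

The shifts are done, so I turn to the barriers themselves, in the same order of levels. On the geometries optimised at B3LYP-D3(BJ)/def2-SVP, the saddle point's and those of the minima on both sides, the barrier in electronic energy above the reactant at its lowest located minimum in the gas phase comes to 10.7 kcal/mol at B3LYP-D3(BJ)/def2-SVP, 12.8 kcal/mol at M06-2X/6-311+G(d,p), 14.7 kcal/mol at ωB97X-D/6-311+G(d,p) and 14.7 kcal/mol at ωB97X-D/def2-TZVP.

That leaves the two ends of the step: the ring on one side, the diene and nitrogen on the other. What is the reaction energy at each level? I keep the same order once more. I start with a -30.6 kcal/mol reaction energy in electronic energy between the separate, relaxed molecules of the two sides at B3LYP-D3(BJ)/def2-SVP in the gas phase. Next I note a -35.3 kcal/mol reaction energy in electronic energy between the separate, relaxed molecules of the two sides at M06-2X/6-311+G(d,p)//B3LYP-D3(BJ)/def2-SVP in the gas phase. Then I write down a -32.5 kcal/mol reaction energy in electronic energy between the separate, relaxed molecules of the two sides at ωB97X-D/6-311+G(d,p)//B3LYP-D3(BJ)/def2-SVP in the gas phase. I close with a -33.9 kcal/mol reaction energy in electronic energy between the separate, relaxed molecules of the two sides at ωB97X-D/def2-TZVP//B3LYP-D3(BJ)/def2-SVP in the gas phase.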